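In the six-membered ring of `O=[S@@:5]1[O:1][CH2:3][CH:8]=[CH:2][C@H:7]1C1CC1`, C7 carries a cyclopropyl group and is bonded to S5. S5 bears a doubly bonded oxygen and is joined through the ring oxygen O1 to the methylene carbon C3. The double bond C8-C2 links C3 to C7 along the other side of the ring. The step as drawn is `O=[S@@:5]1[O:1][CH2:3][CH:8]=[CH:2][C@H:7]1C1CC1>>O=[S:5]=[O:1].C1CC1/[CH:7]=[CH:2]/[CH:8]=[CH2:3]`. As drawn, from left to right, this step is a retro-hetero-Diels-Alder loss of sulfur dioxide from a sultine to a diene. Two bonds must break, C7-S5 and C3-O1. C7-C2 and C8-C3 each rise to a double bond, while C2-C8 drops to a single bond. O1-S5 rises to a double bond in the departing sulfur dioxide. C7 keeps its cyclopropyl group, which ends up on the diene.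

The forecaster reasoned that the two breaking bonds are very different. The carbon-sulfur bond should be long and weak to begin with. The cyclopropyl group on C7 should stabilise any incipient electron deficiency or radical character at that carbon. The carbon-oxygen bond at C3 should be shorter and stronger, with no stabilising substituent beside it. The forecaster concluded that the carbon-sulfur bond would be further along at the transition state. The carbon-oxygen bond would be only moderately extended there. For the height of the barrier, the forecaster reasoned that rings of this type are fragile and release sulfur dioxide on gentle warming. The cyclopropyl group should lower the barrier a little further. The gain of a free molecule should add a favourable entropy term.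

In the optimised reactant the calculation has C7-S5 at 1.92 Å at the reactant end of the path and C3-O1 at 1.44 Å. The saddle point has 2.40 Å for C7-S5 and 1.88 Å for C3-O1 at the transition state. The forecast of 2.45 Å for C7-S5 was 0.05 Å too long, which counts as a hit. For the carbon-oxygen bond, the forecast of 2.02 Å for C3-O1 was 0.14 Å too long, which counts as a hit.

How far has each bond come? Here the bond orders are of Wiberg's kind, in the IAO basis and the charges are IAO charges, at B3LYP-D3(BJ)/def2-SVP. The bond order of C3-O1 at the transition state, 0.47, is larger than that of C7-S5, 0.36. C7-S5 has covered 57% of the way to its product bond order at the transition state, and C3-O1 has covered 50% of the way to its product bond order. The path also gives a synchronicity of 0.93 at the transition state. The blind forecast that C7-S5 would be further along than C3-O1 at the transition state has the numbers leaning in its favour: they put C7-S5 ahead, though not by enough on every measure for a firm call. Within the carbon chain, the saddle point has a C7-C2 bond order of 1.38 at the transition state and a C8-C3 bond order of 1.35, beside a C2-C8 bond order of 1.46. The transition state is central, and along the path the bonds change in one stage.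

How high is the barrier? In what comes next, energies are given in free energy (low modes after Grimme, 1 atm) at ωB97M-V/def2-TZVP//B3LYP-D3(BJ)/def2-SVP in the gas phase, unless something else is named, and a barrier is counted from the minimum at the reactant end of the path. The calculation arrives at a 22.1 kcal/mol barrier in free energy (low modes after Grimme, 1 atm) above the minimum at the reactant end of the path at ωB97M-V/def2-TZVP//B3LYP-D3(BJ)/def2-SVP in the gas phase. The blind forecast of 25.5 kcal/mol for the barrier in free energy (low modes after Grimme, 1 atm) above the minimum at the reactant end of the path at ωB97M-V/def2-TZVP//B3LYP-D3(BJ)/def2-SVP in the gas phase was 3.4 kcal/mol too high.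

Where does the step end? The path closes with a reaction energy of -2.1 kcal/mol in free energy (low modes after Grimme, 1 atm) between the minima at the two ends of the path at ωB97M-V/def2-TZVP//B3LYP-D3(BJ)/def2-SVP in the gas phase.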